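Start with the groups that sit on the reacting atoms: in `CCO/[C:1]([CH3:6])=[CH:2]/[C:8](C)=[N:9]/C>>CCO[C:1](=[CH2:6])/[CH:2]=[C:8](/C)[NH:9]C`, an ethoxy group and the methyl group of C6 share C1, while a methyl group and the imine nitrogen N9 share C8. N9 carries a methyl group of its own, and C2, between C1 and C8, bears one hydrogen. The step drawn here, read from left to right, is a [1,5] sigmatropic shift of hydrogen from a methyl group, cis to the imine carbon and facing the lone pair of nitrogen, to the nitrogen of a 1-azadiene, giving a dienamine. What joins these atoms in the reactant? C1-C2 is drawn as a double bond, C8-N9 as a double bond, and C2-C8 as a single bond. Which hydrogen is involved? H6, one of the three on C6. The H6-C6 bond breaks and the new H6-N9 bond forms. C6-C1 rises to a double bond, C2-C8 rises to a double bond, C1-C2 drops to a single bond, and C8-N9 drops to a single bond. What is new in the product, `[CH2:6]=[C:1](/[CH:2]=[C:8](/C)[NH:9]C)OCC`? C6 is now a methylene end on C1, and N9 now bears the former H6 beside its methyl group. Counted from the reactant at its lowest located minimum: electronic energies, gas phase, geometries from B3LYP-D3(BJ)/def2-SVP throughout. This step's barrier is 24.7 kcal/mol at B3LYP/def2-SVP and 23.5 kcal/mol at B3LYP-D3(BJ)/def2-SVP: it moves by -1.2 kcal/mol. The median move among 193 steps of its class computed alike is -0.7 kcal/mol; eight of ten are found in the span from -1.4 kcal/mol to -0.4 kcal/mol: this step lies inside that span. For a next step of this class computed alike, add the class's median to its barrier at B3LYP/def2-SVP and allow 0.7 kcal/mol either way for the barrier at B3LYP-D3(BJ)/def2-SVP: it held in eight of ten or more of these steps. This step's own barriers, 24.7 kcal/mol at B3LYP/def2-SVP and 23.5 kcal/mol at B3LYP-D3(BJ)/def2-SVP, differ by 1.2 kcal/mol; with the median added the sum reads 24.0 kcal/mol and misses by 0.5 kcal/mol: within the allowance. This step is itself among the 193 steps counted.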